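Take the bonds that have to change in `COC(=O)C[C:9](C)([CH3:5])[S@:2](C)=[O:3]>>COC(=O)C[C:9](C)=[CH2:5].C[S:2][OH:3]`: H5-O3 forms, while H5-C5 and C9-S2 break. Now read the left side atom by atom. C9 carries S2, two methyl groups, of which C5 is one, and the methylene group that leads to the ester group. S2 carries a methyl group and O3. On the right, C5-C9 rises to a double bond in one product, and S2-O3 drops to a single bond in the other. The other product keeps S2 with its methyl group and O3, and the former H5 is now bonded to O3. So one molecule gives two.

The step drawn here, read from left to right, is a sulfoxide syn elimination.

What do you want to know about this step? How high is the saddle point, what separates the two ends, and how far do those numbers differ from one level to another?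

Start with where the structures come from. The saddle point and the minima on both sides were optimised at B3LYP-D3(BJ)/def2-SVP. That is the geometry's own level, and every other level you meet today is a single point on those geometries. For the energies, note that unless something else is named, an energy here is an electronic energy at B3LYP-D3(BJ)/def2-SVP in the gas phase and a barrier is counted from the reactant at its lowest located minimum.

So how high is the saddle point? The calculation gives a barrier of 24.3 kcal/mol in electronic energy above the reactant at its lowest located minimum at B3LYP-D3(BJ)/def2-SVP in the gas phase. And the two ends? Between them you have a reaction energy that comes to 14.7 kcal/mol in electronic energy between the separate, relaxed molecules of the two sides at B3LYP-D3(BJ)/def2-SVP in the gas phase.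

Now keep those structures and change the level. What comes out at PBE0-D3(BJ)/def2-SVP? You get a barrier of 26.4 kcal/mol in electronic energy above the reactant at its lowest located minimum at PBE0-D3(BJ)/def2-SVP//B3LYP-D3(BJ)/def2-SVP in the gas phase. The two ends are separated by a reaction energy that comes to 18.6 kcal/mol in electronic energy between the separate, relaxed molecules of the two sides at PBE0-D3(BJ)/def2-SVP//B3LYP-D3(BJ)/def2-SVP in the gas phase. Set against the starting level, the shift is plain: with B3LYP-D3(BJ)/def2-SVP as the reference, PBE0-D3(BJ)/def2-SVP//B3LYP-D3(BJ)/def2-SVP gives a barrier, counted from the reactant at its lowest located minimum, that is 2.1 kcal/mol higher, in electronic energy in the gas phase.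

Next take M06-2X/def2-TZVP, where the functional and the basis set both differ from those of the optimisation. What does it say of the same saddle point? Here you read a barrier of 34.5 kcal/mol in electronic energy above the reactant at its lowest located minimum at M06-2X/def2-TZVP//B3LYP-D3(BJ)/def2-SVP in the gas phase. For the two ends, the calculation has a reaction energy that comes to 17.5 kcal/mol in electronic energy between the separate, relaxed molecules of the two sides at M06-2X/def2-TZVP//B3LYP-D3(BJ)/def2-SVP in the gas phase. Now the shift: with B3LYP-D3(BJ)/def2-SVP as the reference, M06-2X/def2-TZVP//B3LYP-D3(BJ)/def2-SVP gives a barrier, counted from the reactant at its lowest located minimum, that is 10.2 kcal/mol higher, in electronic energy in the gas phase.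

One level remains, ωB97X-D/6-311+G(d,p). Ask it the same two questions. For the saddle point you find a barrier of 30.1 kcal/mol in electronic energy above the reactant at its lowest located minimum at ωB97X-D/6-311+G(d,p)//B3LYP-D3(BJ)/def2-SVP in the gas phase. For the two ends you find a reaction energy that comes to 11.7 kcal/mol in electronic energy between the separate, relaxed molecules of the two sides at ωB97X-D/6-311+G(d,p)//B3LYP-D3(BJ)/def2-SVP in the gas phase. And the shift? With B3LYP-D3(BJ)/def2-SVP as the reference, ωB97X-D/6-311+G(d,p)//B3LYP-D3(BJ)/def2-SVP gives a barrier, counted from the reactant at its lowest located minimum, that is 5.8 kcal/mol higher, in electronic energy in the gas phase.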